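Notes to self, structures first. As drawn: `C1CC1[N+:5](=[CH2:2])[O-:9].C/[CH:1]=[CH:7]/C(F)(F)F>>C[C@H:1]1[O:9][N:5](C2CC2)[CH2:2][C@@H:7]1C(F)(F)F`. N5 carries a cyclopropyl ring and the formal positive charge, O9 carries the formal negative charge, and C2 is a plain methylene end with only hydrogens on it. On the alkene, C1 carries a methyl group and C7 a trifluoromethyl group, and these two groups stand trans across the double bond. Two bonds form, C2-C7 and O9-C1, and they close a five-membered ring of C1, O9, N5, C2 and C7. C7-C1 and C2-N5 each drop to a single bond.

As drawn, from left to right, this step is a 1,3-dipolar cycloaddition of a nitrone to an alkene.

The transition state is the endo one, with methyl as the reference group, and its reacting atoms form a ring of five.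

From the structures alone, the forecaster reasoned that the nitrone is small and fairly reactive at carbon. The forecaster thought the trifluoromethyl group would lower the alkene's orbital energies somewhat, but it reasoned that the acceleration should stay limited without strong conjugation. A new bond at a secondary carbon on each end should add some cost. For the reaction energy, the forecaster expected a strongly downhill step, since a carbon-carbon pi bond and the dipole would give way to two new sigma bonds in a ring. The loss of the nitrone's stabilization should temper that, and closing the ring should cost something too.

Before any number: energies are given in electronic energy at ωB97M-V/def2-TZVP//B3LYP-D3(BJ)/def2-SVP in the gas phase and a barrier is counted from the separated molecules, unless something else is named. The climb to the saddle point comes out as a barrier of 13.1 kcal/mol at ωB97M-V/def2-TZVP//B3LYP-D3(BJ)/def2-SVP in the gas phase, in electronic energy, above the separated molecules. The blind forecast of 15.5 kcal/mol for the barrier in electronic energy above the separated molecules at ωB97M-V/def2-TZVP//B3LYP-D3(BJ)/def2-SVP in the gas phase lies 2.4 kcal/mol over the calculated value.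

Now the kinds of energy, one at a time, all for this same saddle point. Zero-point energy is the energy that a molecule's vibrations keep even in their lowest state. Counting it in brings a barrier of 14.6 kcal/mol at ωB97M-V/def2-TZVP//B3LYP-D3(BJ)/def2-SVP in the gas phase, in electronic energy with zero-point energy, above the separated molecules. Enthalpy comes next, with a barrier of 14.0 kcal/mol at ωB97M-V/def2-TZVP//B3LYP-D3(BJ)/def2-SVP in the gas phase, in enthalpy, above the separated molecules. The barrier, counted from the separated molecules, moves by 0.9 kcal/mol when enthalpy takes the place of electronic energy at B3LYP-D3(BJ)/def2-SVP in the gas phase: the two values count as about the same. Harmonic free energy follows, with a barrier of 27.9 kcal/mol at ωB97M-V/def2-TZVP//B3LYP-D3(BJ)/def2-SVP in the gas phase, in free energy (harmonic, 1 atm), above the separated molecules. The barrier, counted from the separated molecules, rises by 14.8 kcal/mol when free energy (harmonic, 1 atm) takes the place of electronic energy at B3LYP-D3(BJ)/def2-SVP in the gas phase. Treating the low modes after Grimme leaves a barrier of 28.5 kcal/mol at ωB97M-V/def2-TZVP//B3LYP-D3(BJ)/def2-SVP in the gas phase, in free energy (low modes after Grimme, 1 atm), above the separated molecules. Switching the standard state in the harmonic treatment leaves a barrier of 26.0 kcal/mol at ωB97M-V/def2-TZVP//B3LYP-D3(BJ)/def2-SVP in the gas phase, in free energy (harmonic, 1 M), above the separated molecules. With the low modes after Grimme on that same standard state, the saddle point stands at a barrier of 26.6 kcal/mol at ωB97M-V/def2-TZVP//B3LYP-D3(BJ)/def2-SVP in the gas phase, in free energy (low modes after Grimme, 1 M), above the separated molecules.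

Where does the step lead? The path ends with a reaction energy of -28.4 kcal/mol at ωB97M-V/def2-TZVP//B3LYP-D3(BJ)/def2-SVP in the gas phase, in electronic energy, between the minima at the two ends of the path. The geometry method on its own reports a reaction energy of -23.0 kcal/mol at B3LYP-D3(BJ)/def2-SVP in the gas phase, in electronic energy, between the minima at the two ends of the path. The separate molecules show a reaction energy of -36.5 kcal/mol at ωB97M-V/def2-TZVP//B3LYP-D3(BJ)/def2-SVP in the gas phase, in electronic energy, between the separate, relaxed molecules of the two sides. The blind forecast of -31.0 kcal/mol for the reaction energy in electronic energy between the separate, relaxed molecules of the two sides at ωB97M-V/def2-TZVP//B3LYP-D3(BJ)/def2-SVP in the gas phase lies 5.5 kcal/mol over the calculated value.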